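`COC(OC)[C:6](/[CH:1]=[N:4]/C)=[CH:7]/[O:3][C:2](C)=O>>COC(OC)/[C:6](=[CH:1]/[N:4](C)[C:2](C)=O)[CH:7]=[O:3]`

`C/[N:4]=[CH:1]/[C:6]([N+](=O)[O-])=[CH:7]\[O:3][C:2](C)=O>>C[N:4](/[CH:1]=[C:6](/[N+](=O)[O-])[CH:7]=[O:3])[C:2](C)=O`

The pair shown is made of two reactions of a single class: each time, from left to right as drawn, a 1,5-shift of an acyl group from oxygen to nitrogen.

The dimethoxymethyl member and the nitro member share one reacting chain of five atoms, N4, C1, C6, C7 and O3, and the same acetyl group with its carbonyl carbon C2. On the left-hand side of each reaction stands a single molecule: an imine, with N4 double-bonded to C1, linked through C6 to an enol acetate, with C6 double-bonded to C7 and the acetyl group on O3. On the right-hand side stands a single isomer of it: an enamide, with the acetyl group on N4, that also carries an aldehyde, C7 and O3. The same changes apply to both members. The N4-C2 bond forms and the O3-C2 bond is gone. C1-C6 rises to a double bond, and so does C7-O3. N4-C1 drops to a single bond, and so does C6-C7. The one group that is changed is the substituent on C6: a carbon bearing two methoxy groups in the dimethoxymethyl member, a nitro group bound through its nitrogen in the nitro member. On both sides it sits on C6, itself an atom whose bonds change, with C1 and C7 as neighbours and with N4 and O3 two bonds off.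

The level B3LYP-D3(BJ)/def2-SVP and the gas phase are common to the four reaction energies; reactants and products keep the structures optimised at B3LYP-D3(BJ)/def2-SVP, where their harmonic frequencies are computed as well; right-hand side less left-hand side, taken between the reactant and the product, each at its lowest located minimum: that is either member's reaction energy; lower means more negative or less positive, and a lower member is named only where the two differ by more than 1.0 kcal/mol; in the free energies the temperature is 298.15 K and each molecule is an ideal gas at 1 atm.

The dimethoxymethyl member has a reaction energy of -9.5 kcal/mol in electronic energy, the nitro member one of -14.1 kcal/mol, so that the nitro member lies 4.6 kcal/mol lower.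

In free energy, -7.2 kcal/mol is computed as the reaction energy of the dimethoxymethyl member, -13.1 kcal/mol as that of the nitro member; the nitro member's reaction energy is the lower of the two, by 5.9 kcal/mol.

On paper, the nitro member's reaction forwards and the dimethoxymethyl member's backwards add up to an exchange, whose energy is the nitro member's reaction energy less the dimethoxymethyl member's.

Between electronic energy and free energy the shifts in reaction energy are +2.3 kcal/mol for the dimethoxymethyl member, +1.0 kcal/mol for the nitro member; with its sign, the difference is -4.6 kcal/mol before and -5.9 kcal/mol after the change, 1.3 kcal/mol apart.

For this class the count runs over 169 pairs, which draw on 148 reactions: a pair's difference changes by a median of 0.6 kcal/mol, against 1.5 kcal/mol for a reaction energy alone, both as sizes; in eight pairs out of ten the change is 1.1 kcal/mol or less; for the 108 pairs that can be ranked in electronic energy, the ranking in free energy is the same in 98, reversed in none and too close to call in 10; the pairs counted for the class include this pair.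

For one more pair from the class, take the difference as it stands in electronic energy and use that value in free energy: eight pairs out of ten stay within 1.1 kcal/mol; the lower member stays the lower in 98 of 108 pairs that can be ranked; one reaction energy alone shifts by 1.5 kcal/mol in the median, at least double the 0.6 kcal/mol of a difference; whether the harmonic treatment is right in itself, these counts do not say.

Held against that rule, this pair's difference changes by 1.3 kcal/mol, outside the rule's 1.1 kcal/mol; the nitro member stays the lower member, in electronic energy and in free energy.

How often such an estimate holds was counted on some computed cases of the class; for further cases it may hold less often.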